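Notes for later, on a ring that comes apart. Start with what sits on the reacting atoms, reaction as drawn: `O=[c:3]1[o:7][c:5](-c2ccc(-c3cccc(Cl)c3)o2)[n:2][s:9]1>>O=[C:3]=[O:7].Clc1cccc(-c2ccc([C:5]#[N+:2][S-:9])o2)c1`. C3 carries the exocyclic carbonyl oxygen and has O7 and S9 as its ring neighbours. C5 carries the aryl side of the molecule: a furan ring bound through a carbon next to the furan oxygen, and the other carbon next to that oxygen holds a phenyl ring with a chlorine meta to the furan. N2 stands between C5 and S9. The heterocycle in `O=[c:3]1[o:7][c:5](-c2ccc(-c3cccc(Cl)c3)o2)[n:2][s:9]1` is a five-membered ring. Going round it gives C3, O7, C5, N2, S9 and back to C3. C5 is drawn double to N2 and single to O7.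

Now read the two sides against each other. C5-O7 breaks and S9-C3 breaks. That makes two bonds broken, and no new bond forms between atoms that were apart. The ring is cut at two places, so it splits into two molecules. One fragment is C3 with O7 and the exocyclic oxygen, carbon dioxide, `O=[C:3]=[O:7]`. C3-O7 rises to a double bond there, and C3 ends with two double bonds to oxygen. The other fragment keeps C5, N2, S9 and the whole aryl side: `[S-:9][N+:2]#[C:5]c1ccc(-c2cccc(Cl)c2)o1`. C5-N2, double in the ring, is drawn triple in this product. The nitrogen-sulfur link stays single as drawn, and S9 ends as the terminal atom of the chain C5, N2, S9. N2 bears a formal positive charge and S9 a formal negative one, while the reactant is drawn with no formal charges. All four bond changes belong to this one step.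

No structure was relaxed in a solvent: each number there rests on single points at the gas-phase geometries and is set against the gas phase; energies are electronic, at B3LYP-D3(BJ)/def2-SVP, the barrier counted from the minimum at the reactant end of the path; 0.5 kcal/mol or less counts as about the same. The calculation finds a barrier of 35.2 kcal/mol in the gas phase for this cleavage. With the conductor-like model, acetonitrile lowers the barrier by 0.3 kcal/mol; toluene lowers it by 0.1 kcal/mol: both count as about the same as in the gas phase. With SMD, acetonitrile lowers the barrier by 0.6 kcal/mol; toluene lowers it by 0.6 kcal/mol. Which of the two continuum models is used, the conductor-like one or SMD, moves the barrier by no more than 0.5 kcal/mol for either solvent. The charges are IAO charges. The labelled atoms are the ring atoms N2, C3, C5, O7 and S9: C5-O7 and S9-C3 break, C5-N2 goes from a double to a triple bond as drawn, and C3-O7 rises to a double bond. The labelled atoms bear 0.19 e less charge, whatever its sign, at the transition state than at the reactant end of the path. In every 100 steps computed alike whose labelled atoms bear over 0.10 e less charge, signs aside, at the transition state, acetonitrile in the conductor-like model lowers the barrier in 31, raises it in 34 and leaves it about the same in 35: this step belongs to the 35 with about the same barrier; in SMD acetonitrile lowers this step's barrier. With the geometries unchanged, a better level, ωB97M-V/def2-TZVP, gives this step a gas-phase barrier of 43.4 kcal/mol.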